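Student: If a paper quotes a barrier for this methyl shift, how much does the number depend on the level named beside it?

Tutor: Start with the molecule, `C[N:9](O[CH:5]=[O:2])[CH3:4]`. N9 carries two methyl groups, one of them C4, and an oxygen atom. That oxygen is joined to the formyl carbon C5, and C5 holds one hydrogen and the carbonyl oxygen O2. So the methyl carbon C4 and O2 stand at the two ends of a chain that runs through N9, the bridging oxygen and C5.

Now the product, `C[N-:9]/[O+]=[CH:5]\[O:2][CH3:4]`. The methyl group C4 sits on O2. In this one step C4-O2 forms and C4-N9 breaks. As drawn, C5-O2 drops to a single bond, and the double bond now stands between C5 and the bridging oxygen. That oxygen is drawn with a positive formal charge, and N9, left with one methyl group, with a negative one. A neutral molecule has turned into one with two formal charges.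

Before any energy, the convention: the level is B3LYP-D3(BJ)/def2-SVP in the gas phase and the energies are given in electronic energy, unless something else is named; a barrier is counted from the minimum at the reactant end of the path. The saddle point and the minima on both sides were optimised there; every other level is a single point on those structures.

What does going to each of the other levels do to the barrier? Take them one by one. To begin with the nearest name, set against B3LYP-D3(BJ)/def2-SVP, B3LYP/def2-SVP//B3LYP-D3(BJ)/def2-SVP moves the barrier, counted from the minimum at the reactant end of the path, by 0.4 kcal/mol, which counts as about the same, both in electronic energy in the gas phase. Next, set against B3LYP-D3(BJ)/def2-SVP, M06-2X/def2-TZVP//B3LYP-D3(BJ)/def2-SVP raises the barrier, counted from the minimum at the reactant end of the path, by 6.5 kcal/mol, both in electronic energy in the gas phase. Then, set against B3LYP-D3(BJ)/def2-SVP, ωB97M-V/def2-TZVP//B3LYP-D3(BJ)/def2-SVP raises the barrier, counted from the minimum at the reactant end of the path, by 4.6 kcal/mol, both in electronic energy in the gas phase.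

How high is the climb itself at each level? In the calculation, with the saddle point and the minima on both sides kept as optimised at B3LYP-D3(BJ)/def2-SVP, the barrier in electronic energy above the minimum at the reactant end of the path in the gas phase comes to 83.9 kcal/mol at B3LYP-D3(BJ)/def2-SVP, 84.3 kcal/mol at B3LYP/def2-SVP, 90.4 kcal/mol at M06-2X/def2-TZVP and 88.5 kcal/mol at ωB97M-V/def2-TZVP.

And how does the product end of the path stand against the reactant end? The geometry's own level yields a reaction energy of 61.4 kcal/mol in electronic energy between the minima at the two ends of the path at B3LYP-D3(BJ)/def2-SVP in the gas phase. Beside it stands a reaction energy of 60.6 kcal/mol in electronic energy between the minima at the two ends of the path at B3LYP/def2-SVP//B3LYP-D3(BJ)/def2-SVP in the gas phase. The third level returns a reaction energy of 65.6 kcal/mol in electronic energy between the minima at the two ends of the path at M06-2X/def2-TZVP//B3LYP-D3(BJ)/def2-SVP in the gas phase. The fourth comes to a reaction energy of 66.8 kcal/mol in electronic energy between the minima at the two ends of the path at ωB97M-V/def2-TZVP//B3LYP-D3(BJ)/def2-SVP in the gas phase.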